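`C[C:4](=[C:2](N)[NH2:5])[CH:3](C)[CH3:7]`

A: Start with the ring of atoms in which the bonds change: H5, N5, C2, C4, C3 and C7. At the saddle point these six reacting atoms close a ring. The molecule is `C[C:4](=[C:2](N)[NH2:5])[CH:3](C)[CH3:7]`, and it leaves as `[H]/[N:5]=[C:2](N)/[C:4](C)=[CH:3]\C` and `[CH4:7]`.

B: Take me round it bond by bond.

A: H5 sits on N5, and C7 is a methyl group on C3. N5-H5 breaks and C3-C7 breaks. C7-H5 forms, and that new bond makes the methane.

B: And the three bonds between them?

A: C2-N5 rises to a double bond. C2-C4 drops to a single bond. C3-C4 rises to a double bond. The second amino group on C2 and the methyl group on C4 stay as they are drawn.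

B: So a carbon-carbon bond is given up and a methyl group carries off a hydrogen from nitrogen. Where were the structures optimised?

A: The saddle point and the minima on both sides of it were optimised at B3LYP-D3(BJ)/def2-SVP in the gas phase. Every other level is a single point on those geometries.

B: Then two questions are open. How high is the barrier at the level of the geometries? What do the two other levels give for the same saddle point?

A: The convention comes before any number: unless something else is named, an energy here is an electronic energy at B3LYP-D3(BJ)/def2-SVP in the gas phase, and a barrier is counted from the minimum at the reactant end of the path.

B: Good. Now the barriers, the level of the geometries to begin with, then one name after another.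

A: For the loss of methane through this ring, the barrier in electronic energy above the minimum at the reactant end of the path in the gas phase, always with the saddle point and the minima on both sides as optimised at B3LYP-D3(BJ)/def2-SVP, comes to 58.6 kcal/mol at B3LYP-D3(BJ)/def2-SVP, 64.8 kcal/mol at M06-2X/def2-TZVP and 65.1 kcal/mol at ωB97M-V/def2-TZVP.

B: And where do the products lie, taken against the reactant?

A: At the level of the geometries the calculation finds a reaction energy in electronic energy between the minima at the two ends of the path at B3LYP-D3(BJ)/def2-SVP in the gas phase that comes to 6.3 kcal/mol. The next level yields a reaction energy in electronic energy between the minima at the two ends of the path at M06-2X/def2-TZVP//B3LYP-D3(BJ)/def2-SVP in the gas phase that comes to 7.7 kcal/mol. The remaining one has a reaction energy in electronic energy between the minima at the two ends of the path at ωB97M-V/def2-TZVP//B3LYP-D3(BJ)/def2-SVP in the gas phase that comes to 7.0 kcal/mol.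

B: Back to the barrier. By how much does each single-point level differ from the level of the geometries?

A: Keeping the order of the names, in electronic energy in the gas phase, the change from B3LYP-D3(BJ)/def2-SVP to M06-2X/def2-TZVP//B3LYP-D3(BJ)/def2-SVP raises the barrier, counted from the minimum at the reactant end of the path, by 6.2 kcal/mol.

B: And for the other?

A: There, in electronic energy in the gas phase, the change from B3LYP-D3(BJ)/def2-SVP to ωB97M-V/def2-TZVP//B3LYP-D3(BJ)/def2-SVP raises the barrier, counted from the minimum at the reactant end of the path, by 6.4 kcal/mol.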